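`Cl[C:8]#[N+:4][O-:3].COC(=O)[C:5](C(F)(F)F)=[O:9]`

Two bonds have to be made in this step, C8-O9 and O3-C5, and the drawing shows none broken outright. The reaction as drawn is `Cl[C:8]#[N+:4][O-:3].COC(=O)[C:5](C(F)(F)F)=[O:9]>>COC(=O)[C@:5]1(C(F)(F)F)[O:3][N:4]=[C:8](Cl)[O:9]1`.

On the left stand two molecules. In `Cl[C:8]#[N+:4][O-:3]` the carbon C8 carries the chlorine and is triply bonded to N4, which bears a formal positive charge and holds O3 with its formal negative charge. In `COC(=O)[C:5](C(F)(F)F)=[O:9]` the carbon C5 carries the trifluoromethyl group and the ester group and is doubly bonded to O9. The two ends of the chain C8, N4, O3 meet the two atoms of O9-C5: C8 takes O9, and O3 takes C5.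

On the right, `COC(=O)[C@:5]1(C(F)(F)F)[O:3][N:4]=[C:8](Cl)[O:9]1` has a five-membered ring that runs from C5 through O3, N4, C8 and O9 back to C5. C8 keeps its chlorine, and C5 keeps both of its groups. O9-C5 drops to a single bond. C8-N4 is drawn triple on the left and double on the right.

The step drawn here, read from left to right, is a 1,3-dipolar cycloaddition of a nitrile oxide to a carbonyl group.

Energies and distances along the way lie beyond the drawing and come from the calculation. In what comes, the level is B3LYP-D3(BJ)/def2-SVP in the gas phase and the energies are given in electronic energy, unless something else is named; a barrier is counted from the complex of the two partners. For the bonds, the bond orders are of Wiberg's kind, in the IAO basis and the charges are IAO charges.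

The atoms to look at are C8 and O9 on one side, O3 and C5 on the other. At 1% of the stretch of the path in which the bonds change the electronic energy at B3LYP-D3(BJ)/def2-SVP in the gas phase is 4.8 kcal/mol above the complex of the two partners, with C8-O9 at 2.43 Å (bond order 0.05), O3-C5 at 2.40 Å (0.09).

How high is the barrier? The climb comes out as a barrier in electronic energy above the complex of the two partners at B3LYP-D3(BJ)/def2-SVP in the gas phase that comes to 10.0 kcal/mol. Beside it stands a barrier in electronic energy above the complex of the two partners at ωB97M-V/def2-TZVP//B3LYP-D3(BJ)/def2-SVP in the gas phase that comes to 10.6 kcal/mol.

Where does the transition state lie? The transition state lies at 39% of the stretch of the path in which the bonds change. The reacting atoms form a ring of five atoms there, and the shape is s-cis: the non-reacting carbonyl group on C5 has its oxygen on the same side of its bond to C5 as the double bond O9-C5.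

How far have the two forming bonds come at that point? In the calculation, the two forming bonds have made 27% of their change in bond order at the transition state, on average: by that measure (under 40% early, over 60% late) it is early; where it lies on the way, in per cent of the stretch, is another measure.

The path has a single stage.

The atoms to return to are the two carbons, C8 with O9 and C5 with O3. At 96% of the stretch of the path in which the bonds change the electronic energy at B3LYP-D3(BJ)/def2-SVP in the gas phase is 24.1 kcal/mol below the complex of the two partners, with C8-O9 at 1.41 Å (bond order 0.97), O3-C5 at 1.55 Å (0.85).

The point at 96% of that stretch is not the path's end: its energy stands 8.6 kcal/mol above the minimum at the product end of the path. The calculation gives a reaction energy of -32.7 kcal/mol in electronic energy between the minima at the two ends of the path at B3LYP-D3(BJ)/def2-SVP in the gas phase. This step's reaction energy is better taken from ωB97M-V/def2-TZVP, which on the same geometries gives -42.6 kcal/mol.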